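`[CH3:5][OH:4].COC/[N:8]=[CH:7]/c1ccccc1>>[CH2:5]=[O:4].COC[NH:8][CH2:7]c1ccccc1`

`[CH3:5][OH:4].N#CC/[N:8]=[CH:7]/c1ccccc1>>[CH2:5]=[O:4].N#CC[NH:8][CH2:7]c1ccccc1`

Each of the two reactions drawn here, read from left to right, is an uncatalysed transfer of two hydrogens from an alcohol to an imine.

Methanol is the alcohol in both the methoxymethyl member and the cyanomethyl member, and the same named atoms react in each. Its carbon, C5, carries H5, and its oxygen, O4, carries H4. The partner in each case is an imine with a double bond between N8 and C7, and C7 also carries a phenyl ring and one hydrogen. The bonds that change are the same in both reactions: H5-C5 and O4-H4 break, while H5-C7 and H4-N8 form, which places one transferred hydrogen on each end of the imine double bond. C5-O4 rises to a double bond, and C7-N8 drops to a single bond. The one group that is changed sits on N8, an atom that gains a bond to hydrogen. In the methoxymethyl member, a methylene carbon bonded to N8 carries a methoxy group; in the cyanomethyl member, that methylene carbon carries a cyano group. The methoxy oxygen and the cyano carbon each stand two bonds from N8. Methanol becomes formaldehyde in both reactions. Each imine becomes a secondary amine, with the former H4 on N8 and the former H5 on C7.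

All barriers here come from one level, B3LYP-D3(BJ)/def2-SVP, in the gas phase; both kinds of energy are computed on one set of geometries, optimised at B3LYP-D3(BJ)/def2-SVP, with the harmonic frequencies from there; the two barriers have the same kind of zero: the separated molecules; a gap is called only where it is larger than 1.0 kcal/mol; the free energies are for 298.15 K, each molecule taken as an ideal gas at 1 atm; from two separated molecules a barrier in free energy also counts the free motion that is lost when the two move as one at the saddle point, which the electronic energy leaves out.

For the methoxymethyl member the barrier in electronic energy is 20.5 kcal/mol, for the cyanomethyl member it is 21.6 kcal/mol: the two lie 1.1 kcal/mol apart, and the methoxymethyl member has the lower barrier.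

The barriers in free energy are 30.4 kcal/mol for the methoxymethyl member and 31.6 kcal/mol for the cyanomethyl member: the two lie 1.2 kcal/mol apart, and the methoxymethyl member has the lower barrier.

The methoxymethyl member's barrier moves by +9.9 kcal/mol from electronic energy to free energy, the cyanomethyl member's by +10.0 kcal/mol; the gap, the cyanomethyl member's barrier less the methoxymethyl member's, goes from +1.1 kcal/mol to +1.2 kcal/mol: a move of 0.1 kcal/mol.

Across 192 counted pairs of 189 reactions in this class, the same change of the kind of energy moves a barrier by 10.4 kcal/mol in the median and a pair's gap by 0.4 kcal/mol, sizes without sign; eight of ten gaps move by 1.0 kcal/mol or less; taken over the 103 pairs whose gap is called in electronic energy: the same order in free energy in 88, the other order in none, too close to call in 15; the class's count takes in this pair too.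

Should a further pair of this class come up, what the gap is in electronic energy serves as the estimate in free energy, and eight of ten stay within 1.0 kcal/mol of that; the barriers themselves move at least twice as far: 10.4 kcal/mol in the median against 0.4 kcal/mol; the 1.0 kcal/mol comes from the spread of the gaps' moves and says nothing of the error of the harmonic treatment.

For this pair the gap's move is 0.1 kcal/mol: within the 1.0 kcal/mol that covers eight cases of ten; the methoxymethyl member has the lower barrier in electronic energy and in free energy alike: the order holds.

How often such an estimate holds was counted on some computed cases of the class; for further cases it may hold less often.

Outside that comparison, on the same geometries, the more reliable ωB97M-V/def2-TZVP gives electronic barriers of 30.7 kcal/mol for the methoxymethyl member and 32.0 kcal/mol for the cyanomethyl member.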